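`C[BH-:9](C)[N+:6](C1OCCO1)=[CH2:3]>>C[B:9](C)[N:6](C1OCCO1)[CH3:3]`

`C[BH-:9](C)[N+:6](C(F)(F)F)=[CH2:3]>>C[B:9](C)[N:6](C(F)(F)F)[CH3:3]`

Taken from left to right as drawn, the one reaction is a hydride shift from boron to carbon in the Lewis adduct of a borane and an imine and so is the other.

The single change between the two reactions is one group: a 1,3-dioxolan-2-yl ring in the 1,3-dioxolan-2-yl member, a trifluoromethyl group in the trifluoromethyl member. The ring is five-membered, contains two oxygen atoms and is attached through the carbon between them; the trifluoromethyl group is attached through its carbon, which bears three fluorine atoms. On the left-hand side of each reaction, N6 bears a formal positive charge and is doubly bonded to the methylene carbon C3, while B9 bears a formal negative charge and carries H9, two methyl groups and N6. On the right-hand side, both formal charges are gone, C3 is a methyl carbon, and B9 is three-coordinate. The right-hand side has the new bond C3-H9, which the left-hand side lacks; B9-H9 is lost, and C3-N6 drops to a single bond. On both sides of both reactions, the changed group stands directly on N6, an atom whose bonds change.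

The four numbers rest on the structures optimised at B3LYP-D3(BJ)/def2-SVP, on which the harmonic frequencies are computed at the same level; lower means further towards the negative; at 1.0 kcal/mol or less apart, two reaction energies are too close to call; neither the level nor the medium changes: each number is a reaction energy at B3LYP-D3(BJ)/def2-SVP in the gas phase; for both members the reaction energy is taken between the reactant and the product, each at its lowest located minimum, right-hand side less left-hand side; each free energy is that of ideal gases at 1 atm and 298.15 K.

In electronic energy, -40.2 kcal/mol is computed as the reaction energy of the 1,3-dioxolan-2-yl member, -47.6 kcal/mol as that of the trifluoromethyl member: a difference of 7.4 kcal/mol, and the trifluoromethyl member lies lower.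

The 1,3-dioxolan-2-yl member has a reaction energy of -40.5 kcal/mol in free energy, the trifluoromethyl member one of -46.6 kcal/mol; the trifluoromethyl member's reaction energy is the lower of the two, by 6.1 kcal/mol.

Subtracting the 1,3-dioxolan-2-yl member's reaction energy from the trifluoromethyl member's gives the energy of a formal exchange: the trifluoromethyl member's reaction forwards, the 1,3-dioxolan-2-yl member's backwards.

On going from electronic energy to free energy the reaction energy of the 1,3-dioxolan-2-yl member shifts by -0.3 kcal/mol, the one of the trifluoromethyl member by +1.0 kcal/mol; the difference was -7.4 kcal/mol and becomes -6.1 kcal/mol: a change of 1.3 kcal/mol.

The count for this class covers 115 pairs built from 80 reactions: 0.6 kcal/mol is the median size of a difference's change, 2.0 kcal/mol that of a reaction energy's shift; in eight pairs out of ten the change is 1.2 kcal/mol or less; of 79 pairs with a lower member in electronic energy, that member is still the lower in free energy in 63, the other one in none, and the call is too close in 16; that count includes this pair.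

If the pair is a new one of this class, the difference in electronic energy serves as the estimate in free energy, to within 1.2 kcal/mol eight times out of ten; of the 79 ranked pairs the ranking survives in 63; one reaction energy alone shifts by 2.0 kcal/mol in the median, at least double the 0.6 kcal/mol of a difference; the counts compare one setting with the other and give no verdict on the harmonic treatment.

For this pair the rule is off by 1.3 kcal/mol, a miss outside the 1.2 kcal/mol that covers eight pairs in ten; and the trifluoromethyl member keeps the lower reaction energy from electronic energy to free energy.

How often such an estimate holds was counted on some computed cases of the class; for further cases it may hold less often.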